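Let us begin with the reactant on the board, `COC(=O)O[C:7]1=[CH:5][C@@:1](C)([C:4](C)=O)[CH:9]=[CH:2]1`, a five-membered ring with three substituents. C1 carries a methyl group and an acetyl group, whose carbonyl carbon is C4. The ring neighbours of C1 are C5 and C9, and each of these bears one hydrogen. C5 is double-bonded to C7, and C9 is double-bonded to C2. C7 carries the oxygen of a methyl carbonate group, and C2 bears one hydrogen.

Now we write the whole change: `COC(=O)O[C:7]1=[CH:5][C@@:1](C)([C:4](C)=O)[CH:9]=[CH:2]1>>COC(=O)O[C:7]1=[CH:2][C@H:9]([C:4](C)=O)[C:1](C)=[CH:5]1`. Reading across, we see that C4-C9 is a new bond and that C4-C1 is lost. C9 now holds a hydrogen and the acetyl group, while C1 keeps its methyl group. C1-C5 rises to a double bond, and so does C2-C7. C9-C2 drops to a single bond, and so does C7-C5.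

As drawn, from left to right, this step is a [1,5]-sigmatropic shift of an acyl group around a cyclopentadiene ring.

Three questions stand open on the board. How high is the saddle point between these two structures? Is that height one number, or several, once we vary how the energy is computed? And where does the step end, relative to where it starts?

For the first of these, we need a convention. Energies are given in electronic energy at ωB97M-V/def2-TZVP//B3LYP-D3(BJ)/def2-SVP in the gas phase, unless something else is named, and a barrier is counted from the reactant at its lowest located minimum. In the calculation, the step has a barrier in electronic energy above the reactant at its lowest located minimum at ωB97M-V/def2-TZVP//B3LYP-D3(BJ)/def2-SVP in the gas phase that comes to 22.3 kcal/mol.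

Now we leave the geometries alone and vary only the level of theory. Side by side, the barrier in electronic energy above the reactant at its lowest located minimum in the gas phase, always with the saddle point and the minima on both sides as optimised at B3LYP-D3(BJ)/def2-SVP, comes to 19.3 kcal/mol at B3LYP-D3(BJ)/def2-SVP, 19.5 kcal/mol at B3LYP-D3(BJ)/6-31G(d), 21.9 kcal/mol at ωB97X-D/def2-TZVP and 22.3 kcal/mol at ωB97M-V/def2-TZVP. Next we take the shifts one at a time. Set against B3LYP-D3(BJ)/def2-SVP, B3LYP-D3(BJ)/6-31G(d)//B3LYP-D3(BJ)/def2-SVP moves the barrier, counted from the reactant at its lowest located minimum, by 0.2 kcal/mol, which counts as about the same, both in electronic energy in the gas phase. In the second comparison, set against B3LYP-D3(BJ)/def2-SVP, ωB97X-D/def2-TZVP//B3LYP-D3(BJ)/def2-SVP raises the barrier, counted from the reactant at its lowest located minimum, by 2.6 kcal/mol, both in electronic energy in the gas phase.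

Last comes the surrounding medium, with two continuum descriptions for each of two solvents. We begin with the polarizable continuum, going from the gas phase to a conductor-like polarizable continuum model of acetonitrile at B3LYP-D3(BJ)/def2-SVP, in electronic energy, moves the barrier, counted from the reactant at its lowest located minimum, by 0.5 kcal/mol, which counts as about the same. Next, going from the gas phase to the SMD (solvation model based on density) continuum model of acetonitrile at B3LYP-D3(BJ)/def2-SVP, in electronic energy, moves the barrier, counted from the reactant at its lowest located minimum, by 0.4 kcal/mol, which counts as about the same. Turning to the other solvent, going from the gas phase to a conductor-like polarizable continuum model of toluene at B3LYP-D3(BJ)/def2-SVP, in electronic energy, moves the barrier, counted from the reactant at its lowest located minimum, by 0.3 kcal/mol, which counts as about the same. Finally, going from the gas phase to the SMD (solvation model based on density) continuum model of toluene at B3LYP-D3(BJ)/def2-SVP, in electronic energy, moves the barrier, counted from the reactant at its lowest located minimum, by 0.2 kcal/mol, which counts as about the same.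

Where, then, does the step lead? We arrive at a -2.2 kcal/mol reaction energy in electronic energy between the minima at the two ends of the path at B3LYP-D3(BJ)/def2-SVP in the gas phase. The path closes with a -2.1 kcal/mol reaction energy in electronic energy between the minima at the two ends of the path at ωB97M-V/def2-TZVP//B3LYP-D3(BJ)/def2-SVP in the gas phase.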